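`C[S@H+:7][Si-:4](c1ccco1)c1ccco1`

Two bonds define this case, Si4-H7, which has to be made, and S7-H7, which has to be broken, in the reaction `C[S@H+:7][Si-:4](c1ccco1)c1ccco1>>C[S:7][SiH:4](c1ccco1)c1ccco1`. The step drawn here, read from left to right, is a shift of a hydrogen from sulfur to silicon in the Lewis adduct of a silylene with a single thiol molecule, the second half of the insertion into the S-H bond, computed in the gas phase.

On the left stands a single molecule that carries two formal charges of opposite sign on directly bonded atoms, plus on S7 and minus on Si4, with a net charge of zero. S7 is a sulfonium centre with three bonds: one to H7, one to the methyl group and one to Si4. Its three substituents are all different, and the labelled reactant carries a stereo mark at this atom. Si4 is drawn with an unshared pair, and it bears two furyl rings, each attached through the ring carbon next to the ring oxygen. That unshared pair is the site of the new bond: Si4-H7 forms there, and Si4 then has no formal charge. S7-H7 breaks, which leaves S7 with no formal charge and no stereo mark. On the right stands again a single molecule, a neutral silane. Its silicon bears the hydrogen H7, the furyl rings and a methylthio group, whose sulfur is S7.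

A reaction energy here is the product side's energy less the reactant side's, taken between the reactant and the product, each at its lowest located minimum; in this class one molecule becomes another; energies, geometries and harmonic frequencies alike come from B3LYP-D3(BJ)/def2-SVP, gas phase; 298.15 K, every species an ideal gas at 1 atm; the entropy term means minus the temperature times the entropy of the product side less that of the reactant side, so lost entropy shows as a plus. For this step the calculation gives a reaction energy of -41.2 kcal/mol in electronic energy and of -40.7 kcal/mol in free energy: its correction is +0.5 kcal/mol. The number of molecules stays the same, so translation and nearly all rotation carry over: the entropy term alone comes to +0.4 kcal/mol; the remaining +0.1 kcal/mol of the correction comes from zero-point energy and thermal enthalpy. Class aside, over 17,607 computed steps in which one molecule becomes another, none larger than 26 non-hydrogen atoms, the median of the corrections is +0.1 kcal/mol and four in five fall between -1.6 kcal/mol and +3.1 kcal/mol; a step of an unknown class can go by the rule by the count of molecules: its electronic reaction energy alone, with a margin of 3.0 kcal/mol. Among 141 counted steps of this class the median correction is +1.3 kcal/mol; +0.5 kcal/mol to +2.2 kcal/mol holds four in five; this step's own correction lies at the lower end of that range. To estimate the reaction energy in free energy of a further step of this class, add 1.3 kcal/mol to its electronic reaction energy and allow a margin of 0.9 kcal/mol (how far that range reaches from its median: at least four in five of the counted steps stay within that margin); such a margin covers the correction alone and says nothing of how accurate either reaction energy is; the class's margin, 0.9 kcal/mol, is more than half of its median correction's 1.3 kcal/mol: the class's rule tells the sign of the correction rather than its size. This step by the count of molecules: -41.2 kcal/mol unchanged, against -40.7 kcal/mol from the calculation, a gap of 0.5 kcal/mol, inside the count's margin of 3.0 kcal/mol. The class's rule yields -41.2 kcal/mol plus 1.3 kcal/mol, that is -39.9 kcal/mol, and leaves 0.8 kcal/mol to the computed -40.7 kcal/mol: inside the class's margin of 0.9 kcal/mol; of the two the rule by the count of molecules lands nearer.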